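What barrier and what transition state belong to the step `C/[CH:1]=[CH:7]/[CH:3]=[CH:5]/C.c1coc([CH:4]=[O:2])n1>>C[C@@H:1]1[CH:7]=[CH:3][C@H:5](C)[O:2][C@@H:4]1c1ncco1`?

The forecaster could see the structures, the bonds that change and the question asked; it could see no number from the calculation. The step drawn here, read from left to right, is a hetero-Diels-Alder reaction of a diene with a heterodienophile. Partner A is `C/[CH:1]=[CH:7]/[CH:3]=[CH:5]/C`, which bears C1, C3, C5 and C7, and partner B is `[O:2]=[CH:4]c1ncco1`, which bears O2 and C4.

Read off the drawing, both ends of the diene chain, C1 and C5, carry a methyl group. C4 is the aldehyde carbon, joined to the oxazole ring, and O2 is its oxygen. C1-C4 forms and C5-O2 forms, so a six-membered ring closes through C1, C7, C3, C5, O2 and C4. C7-C3 rises to a double bond, C1-C7 drops to a single bond, C3-C5 drops to a single bond and C4-O2 drops to a single bond.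

From these structures one would expect the two ends of the carbonyl to behave differently. The forecaster reasoned that the oxazole ring would drain electron density from the carbonyl. That drain should make C4 a good acceptor for the diene terminus C1. The forecaster thought that O2 would be the nucleophilic end of the carbonyl and would accept poorly from the diene. C1-C4 should therefore be clearly shorter than C5-O2 at the transition state, and the carbon-oxygen bond was expected to stay long. The forecaster inferred a central transition state from those two distances. The forecaster assumed that the methyl groups on C1 and C5 would raise the electron density of the diene and help the forward donation. For the height of the barrier, the forecaster judged that an unactivated aldehyde and a plain hydrocarbon diene without acid assistance would make a demanding process.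

Now the calculation. The path in the calculation is the endo one, and along the path the bonds change in one stage. The saddle point on it has a single imaginary frequency of 488i cm-1. The optimised structure has a C1-C4 distance of 2.08 Å at the transition state. The forecast of 2.05 Å for C1-C4 came out 0.03 Å too short, which counts as a hit. For the carbon-oxygen bond, the same structure has a C5-O2 distance of 1.97 Å. The forecast of 2.38 Å for C5-O2 came out 0.41 Å too long. The two bonds reach a C1-C4 distance of 1.54 Å at the product end of the path and a C5-O2 distance of 1.43 Å.

The next question is how far these bonds have come. The charges are IAO charges and the bond orders are of Wiberg's kind, in the IAO basis, at B3LYP-D3(BJ)/def2-SVP. The forming bonds stand at a bond order of 0.44 for C1-C4 at the transition state and a bond order of 0.39 for C5-O2. Along the chain of partner A, the structure has a bond order of 1.47 for C7-C3, a bond order of 1.35 for C1-C7 and a bond order of 1.38 for C3-C5. The carbonyl of partner B has a bond order of 1.39 for C4-O2. C1-C4 has covered 46% of the way to its product bond order, and C5-O2 has covered 41% of the way to its product bond order. Along the path C1-C4 and C5-O2 change together, with a synchronicity of 0.94 at the transition state. The two forming bonds have made 43% of their change in bond order on average at the transition state. As to the place of the saddle point along the path, the blind forecast that the transition state would be central holds: the saddle point is central.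

What remains is the energy. The level is ωB97M-V/def2-TZVP//B3LYP-D3(BJ)/def2-SVP in the gas phase, the energies are given in electronic energy and a barrier is counted from the separated molecules, unless something else is named. Over the whole step, the calculation gives a -27.7 kcal/mol reaction energy at ωB97M-V/def2-TZVP//B3LYP-D3(BJ)/def2-SVP in the gas phase, in electronic energy, between the separate, relaxed molecules of the two sides. Deforming the partners costs energy: the electronic distortion energy of partner B at B3LYP-D3(BJ)/def2-SVP in the gas phase, 12.8 kcal/mol, is smaller than that of partner A, 28.7 kcal/mol. The 28.7 kcal/mol of electronic energy to distort partner A, the 12.8 kcal/mol of electronic energy to distort partner B and the electronic interaction energy of -27.0 kcal/mol between them add up to the barrier of 14.5 kcal/mol in electronic energy above the separated molecules at B3LYP-D3(BJ)/def2-SVP in the gas phase. For the barrier itself, level after level on the same structures (the saddle point and the minima on both sides, from B3LYP-D3(BJ)/def2-SVP), the barrier in electronic energy above the separated molecules in the gas phase reads 14.5 kcal/mol at B3LYP-D3(BJ)/def2-SVP, 17.4 kcal/mol at M06-2X/6-311+G(d,p), 19.3 kcal/mol at M06-2X/def2-TZVP, 15.6 kcal/mol at PBE0-D3(BJ)/def2-TZVP and 18.9 kcal/mol at ωB97M-V/def2-TZVP. The blind forecast of 26.0 kcal/mol for the barrier in electronic energy above the separated molecules at ωB97M-V/def2-TZVP//B3LYP-D3(BJ)/def2-SVP in the gas phase came out 7.1 kcal/mol too high.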